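Start with the drawing. Look at `c1cncc([C:2](c2cccnc2)=[CH:1][CH2:6][N:9]=[N+:5]=[N-:3])c1`: two 3-pyridyl groups sit on C2. The same carbon in `N#C[C:2](C#N)=[CH:1][CH2:6][N:9]=[N+:5]=[N-:3]` bears two cyano groups. In both molecules C2 is double-bonded to C1, C1 is joined to C6, and C6 holds the azide chain through N9, with N5 in the middle and N3 at the free end. Nothing else differs between the two. The drawn reactions are `c1cncc([C:2](c2cccnc2)=[CH:1][CH2:6][N:9]=[N+:5]=[N-:3])c1>>c1cncc([C:2](c2cccnc2)([N:3]=[N+:5]=[N-:9])[CH:1]=[CH2:6])c1` for the 3-pyridyl member and `N#C[C:2](C#N)=[CH:1][CH2:6][N:9]=[N+:5]=[N-:3]>>N#C[C:2](C#N)([CH:1]=[CH2:6])[N:3]=[N+:5]=[N-:9]` for the cyano member.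

Reading across each arrow, N3-C2 forms and N9-C6 breaks, while C6-C1 rises to a double bond and C1-C2 drops to a single bond. The varied groups sit directly on C2, an atom that gains a bond. C6, the atom that loses one, stands at the other end of the three-carbon unit. That leaves plain questions for a chemist choosing between these two substrates. How high is each barrier? What does the swap do at the new bond on C2, and what at the old bond on C6? Where does each step end?

For the energies, the level here is ωB97M-V/def2-TZVP//B3LYP-D3(BJ)/def2-SVP in the gas phase and the kind of energy electronic energy, save where another is named; a barrier is measured from the reactant at its lowest located minimum. Swapping the groups on C2 gives this change: from the cyano member to the 3-pyridyl member the barrier in electronic energy above the reactant at its lowest located minimum at ωB97M-V/def2-TZVP//B3LYP-D3(BJ)/def2-SVP in the gas phase goes down by 6.2 kcal/mol, from 35.2 kcal/mol to 29.0 kcal/mol. For comparison, the barrier in electronic energy above the reactant at its lowest located minimum at B3LYP-D3(BJ)/def2-SVP in the gas phase for the 3-pyridyl member, 25.6 kcal/mol, is lower than that for the cyano member, 32.3 kcal/mol.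

Now the two transition states. For what sits there, the bond orders are of Wiberg's kind, in the IAO basis and the charges are IAO charges, at B3LYP-D3(BJ)/def2-SVP. The transition state is central in both members, and the two members are about the same in the mean share of their change in bond order that the two forming and breaking bonds have made and the charge on C6, all at the transition state.

Begin at C2, where the groups sit and where N3 arrives. The charge on C2 at the transition state of the cyano member, 0.03 e, is more negative than that at the transition state of the 3-pyridyl member, 0.11 e, and the charge on N3 at the transition state of the 3-pyridyl member, -0.35 e, is more negative than that at the transition state of the cyano member, -0.27 e.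

Then comes the bond that breaks, N9-C6, set against N3-C2 in the 3-pyridyl member. There, N9-C6 is further along than N3-C2 at the transition state of the 3-pyridyl member. How evenly do the bonds change in the pair? The synchronicity at the transition state of the 3-pyridyl member, 0.64, is smaller than that at the transition state of the cyano member, 0.70. And where does each step end? In the calculation, the reaction energy in electronic energy between the reactant and the product, each at its lowest located minimum at ωB97M-V/def2-TZVP//B3LYP-D3(BJ)/def2-SVP in the gas phase for the cyano member, 11.2 kcal/mol, is higher than that for the 3-pyridyl member, 5.3 kcal/mol.

Back to the atom that leaves C6. The charge on N9 at the transition state of the cyano member, -0.23 e, is more positive than that at the transition state of the 3-pyridyl member, -0.29 e. Does the charge on N9 go along with the barrier here?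

In this pair the lower barrier in electronic energy above the reactant at its lowest located minimum at ωB97M-V/def2-TZVP//B3LYP-D3(BJ)/def2-SVP in the gas phase goes with the more negative charge on N9 at the transition state.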